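Start with what the forecaster could see, and with what it could not. It had the structures, the list of bonds that change, the level, the medium and the question; it had no number from the calculation. You are in the same seat now. Here is the step as drawn: `C[C:2](=[O:9])/[C:4](c1cccnc1)=[C:7](/C)[CH3:6]>>C/[C:2]([OH:9])=[C:4](\c1cccnc1)[C:7](C)=[CH2:6]`. As drawn, from left to right, this step is a [1,5] sigmatropic shift of hydrogen from a methyl group, cis to the carbonyl group, to the oxygen of an enone or enal, giving a dienol.

What can you read off the drawing? C2 carries the carbonyl oxygen O9 and a methyl group. C2 is joined to C4, and C4 carries the pyridine ring. C4 is double-bonded to C7, and C7 carries two methyl groups. One of these is C6, and it holds the hydrogen H6 that moves. Which bonds must change? H6-C6 breaks and H6-O9 forms. Along the chain, C6-C7 rises to a double bond, C4-C2 rises to a double bond, C7-C4 drops to a single bond and C2-O9 drops to a single bond.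

Now follow the forecaster's reasoning. How high should the climb be? The forecaster reasoned that a hydrogen shift of this type would carry an intrinsic cost. The forecaster argued that H6 would have to bridge the gap from C6 to O9 on a carbon framework that would be only partly relaxed. The forecaster mistakenly judged that C6 would have no activation beyond its allylic position, though as the γ carbon of an enone it is also activated by the carbonyl group. The pyridyl group and the methyl group on C7 would be spectators electronically. On that view, no polar assistance should be available either, and the forecaster concluded that the barrier would be one for a concerted shift without such help.

What should the transition state look like? The forecaster pictured a cyclic, concerted, delocalized arrangement of the reacting atoms. The forecaster reasoned that this cyclic nature would keep H6 roughly midway between C6 and O9. H6-C6 should be stretched at that point, and H6-O9 should be partly formed. The forecaster concluded that the position along the path would be central.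

Turn now to the calculation, and begin with the atoms that move. What happens to the bond that breaks? The path opens with H6-C6 at 1.10 Å at the reactant end of the path, and next comes H6-C6 at 1.38 Å at the transition state. The forecast of 1.38 Å for H6-C6 proved exactly right, which counts as a hit. What of the bond that forms? The path closes with H6-O9 at 0.97 Å at the product end of the path, and its saddle region has H6-O9 at 1.25 Å at the transition state. The forecast of 1.25 Å for H6-O9 proved exactly right, which counts as a hit.

Next, the height of the climb. Unless something else is named, an energy here is an electronic energy at ωB97M-V/def2-TZVP on geometries from B3LYP-D3(BJ)/def2-SVP in the gas phase and a barrier is counted from the reactant at its lowest located minimum. Across the whole step, the calculation has a reaction energy that comes to 8.6 kcal/mol between the reactant and the product, each at its lowest located minimum, in electronic energy at ωB97M-V/def2-TZVP//B3LYP-D3(BJ)/def2-SVP in the gas phase. For the climb itself you get a barrier of 30.0 kcal/mol above the reactant at its lowest located minimum, in electronic energy at ωB97M-V/def2-TZVP//B3LYP-D3(BJ)/def2-SVP in the gas phase. The blind forecast of 39.0 kcal/mol for the barrier in electronic energy above the reactant at its lowest located minimum at ωB97M-V/def2-TZVP//B3LYP-D3(BJ)/def2-SVP in the gas phase proved 9.0 kcal/mol too high.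

How far have the bonds come at the top of that climb? By bond order is meant the Wiberg bond order in the IAO basis, by charge the IAO charge, at B3LYP-D3(BJ)/def2-SVP. Take the two bonds to H6: the optimised structure has an H6-C6 bond order of 0.44 at the transition state and an H6-O9 bond order of 0.41. The carbon chain shows a C6-C7 bond order of 1.37, a C4-C2 bond order of 1.33 and a C7-C4 bond order of 1.34. The carbonyl bond shows a C2-O9 bond order of 1.42.

Now turn those orders into progress from reactant to product. H6-C6 has made 55% of its change in bond order, and H6-O9 has made 50% of its change in bond order. On average the two forming and breaking bonds stand at 53% of their change in bond order. Set the two bonds side by side. H6-C6 and H6-O9 are about equally far along at the transition state, with a synchronicity of 0.96 at the transition state. And the look of the transition state as a whole? The blind forecast that the transition state would be central holds: this is a central transition state.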